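The bonds to be made and broken carry their atom labels in the reaction as drawn: `C=[C:3]=[CH:6][CH:7](C)[C:5](C)(C)[CH3:2]>>C[C:5](C)=[CH2:2].C=[CH:3]/[CH:6]=[CH:7]/C`. The class of this step gathers steps that start from one molecule, drawn from two public data sets and recomputed at one level, in each of which, as here, a carbon-hydrogen bond forms, a carbon-carbon bond breaks, a carbon-hydrogen bond breaks, two carbon-carbon single bonds become double bonds and a carbon-carbon double bond becomes a single bond. In the steps of one class the same bonds change and the same ones share an atom; the members have at most 10 non-hydrogen atoms.

The reactant is an allene with a branched saturated chain at one end. C3 is the central carbon of the allene, doubly bonded to an unlabelled methylene carbon on one side and to C6 on the other. C6 bears one hydrogen and is joined to C7, which bears one hydrogen and one methyl group. C7 is joined to C5, a quaternary carbon that carries two methyl groups and C2, a third methyl carbon. One of the hydrogens on C2 is H2, the hydrogen that changes its partner. C2-H2 breaks and C3-H2 forms. C5-C7 breaks as well, and this bond is the only link between the two carbon frameworks that separate. At the saddle point the reacting atoms form a ring of six atoms: H2, C2, C5, C7, C6 and C3. C5-C2 rises to a double bond, and C2 is the methylene end of isobutene. C7-C6 rises to a double bond, drawn trans, and C6-C3 drops to a single bond. The second product is a conjugated diene in which C3 bears the former H2.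

The two barriers are taken from the minimum at the reactant end of the path; one level serves throughout, B3LYP-D3(BJ)/def2-SVP, for geometries and harmonic frequencies too; free energies are for an ideal gas at 1 atm, 298.15 K; in this class one molecule passes through the saddle point. To reach a free energy of activation the electronic barrier is corrected for zero-point energy, for thermal enthalpy and, through minus the temperature times its change, for entropy. This step's barrier goes from 50.1 kcal/mol in electronic energy to 46.7 kcal/mol in free energy: by -3.4 kcal/mol. Among 41 steps of this class the correction runs from -5.4 kcal/mol to -2.7 kcal/mol in four cases of five, with -3.9 kcal/mol as its median; the step told here lies inside that range. With only the electronic barrier of a further step in hand: take off 3.9 kcal/mol, keep 1.5 kcal/mol as margin; at least four of five counted steps lay inside. 50.1 kcal/mol less 3.9 kcal/mol leaves 46.2 kcal/mol; computed: 46.7 kcal/mol; the gap, 0.5 kcal/mol, lies inside the margin. This step's electronic barrier is better taken from ωB97M-V/def2-TZVP, which on the same geometries gives 59.4 kcal/mol.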